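The question is which bonds change in the step `C[C:3]1=[C:5](C)C[CH2:8][C:7]1=O>>C[C:3](=[C:7]=O)[C:5]1(C)C[CH2:8]1` and what barrier that step has in two kinds of calculation on one set of geometries. C8-C5 has to be made and C8-C7 has to be broken, and C7-C3 and C3-C5 change their bond order as well. The steps of its class are taken from two public data sets and computed anew: those in which the same pattern of bonds between the same elements forms, breaks and changes in order.

The reactant is a cyclopentenone with five carbons in its ring: C7, C3, C5, an unlabelled methylene carbon and C8. C7 is the carbonyl carbon and bears its oxygen by a double bond. C3 and C5 share the ring's carbon-carbon double bond, and each bears one methyl group. C8 is a methylene carbon, bonded to C7 and to the unlabelled methylene carbon. C5 and C8 share no bond in the reactant, and both are bonded to that unlabelled carbon. The new bond C8-C5 therefore closes a ring of three carbons, a cyclopropane made up of C5, C8 and the unlabelled methylene carbon. C5 now bears its methyl group, C3 and the two other ring carbons. C8-C7 breaks, and the five-membered ring is lost. C8 keeps its two hydrogens. C7-C3 rises to a double bond and C3-C5 drops to a single bond. C7 now bears two double bonds, one to C3 and one to the oxygen, and the product is a ketene. C3 bears its methyl group and is attached to the cyclopropane through C5. At the saddle point C3, C5, C7 and C8 form a ring of four atoms.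

Both barriers are electronic energies in the gas phase, counted from the minimum at the reactant end of the path, on geometries from B3LYP-D3(BJ)/def2-SVP. This step's barrier reads 83.2 kcal/mol at B3LYP/def2-SVP and 83.4 kcal/mol at B3LYP-D3(BJ)/def2-SVP, a move by +0.2 kcal/mol. That move has a median of -0.4 kcal/mol in its class (808 steps computed alike) and runs from -1.4 kcal/mol to +0.4 kcal/mol in eight of ten: this step lies inside that span. The class's median move, -0.4 kcal/mol, is small: what counts on a next step of this class computed alike is the allowance: the barrier at B3LYP/def2-SVP with the median added came within 1.0 kcal/mol of the barrier at B3LYP-D3(BJ)/def2-SVP in eight of ten or more of these steps. On this step itself 83.2 kcal/mol with the median added gives 82.8 kcal/mol, 0.6 kcal/mol from the 83.4 kcal/mol at B3LYP-D3(BJ)/def2-SVP: within that allowance; without the median added the miss is 0.2 kcal/mol; this step is itself among the 808 steps counted.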